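`C[S:7]C1CC1.N#Cc1ccc([C:9](=[O:5])[O:4][OH:2])cc1`

Bonds to sort out here: S7-O2 and H2-O5 have to be made, O2-H2 and O2-O4 have to be broken, all as drawn in `C[S:7]C1CC1.N#Cc1ccc([C:9](=[O:5])[O:4][OH:2])cc1>>C[S@:7](C1CC1)=[O:2].N#Cc1ccc([C:9]([OH:5])=[O:4])cc1`.

As drawn, from left to right, this step is an oxidation of a sulfide or thiophene at sulfur by a peracid.

The sulfide `C[S:7]C1CC1` carries a methyl group and a three-membered carbon ring. Both hang on S7, the atom that ends up bonded to O2. In the peracid `N#Cc1ccc([C:9](=[O:5])[O:4][OH:2])cc1`, the chain runs from C9 through O4 to O2, and O2 holds H2; O5 is the carbonyl oxygen on C9, and a cyano group stands on the benzene ring across from C9. On the right side of the drawing, S7 carries O2 as a double bond and the former H2 sits on O5. There, O4-C9 rises to a double bond and C9-O5 drops to a single bond. So O2 goes over to S7 and H2 goes across to O5, and the acid side is left with O4 and O5 on C9.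

Three things to settle for myself: the place of the transition state, the height of the climb, and the sequence of the bond changes.

Conventions for everything below: the level is B3LYP-D3(BJ)/def2-SVP in the gas phase and the energies are given in electronic energy, unless something else is named; a barrier is counted from the complex of the two partners. By bond order is meant the Wiberg bond order in the IAO basis, by charge the IAO charge.

Where on the stretch of bond change does the transition state lie? The transition state comes at 26% of the stretch of the path in which the bonds change, and judged by how far the bond changes have come, the transition state is early.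

Which bonds have come further at that saddle point? At the transition state, O2-H2 is less advanced than S7-O2, and at the transition state, O2-O4 is further along than H2-O5.

Look at S7-O2 and O2-O4, then at H2 between O2 and O5. At 25% of the stretch of the path in which the bonds change the electronic energy at B3LYP-D3(BJ)/def2-SVP in the gas phase is 9.7 kcal/mol above the complex of the two partners, with S7-O2 at 2.28 Å (bond order 0.36), H2-O5 at 1.75 Å (0.10), O2-H2 at 0.99 Å (0.75), O2-O4 at 1.73 Å (0.60).

How high is the climb? The calculation gives a 9.7 kcal/mol barrier in electronic energy above the complex of the two partners at B3LYP-D3(BJ)/def2-SVP in the gas phase. Right beside it stands a 16.8 kcal/mol barrier in electronic energy above the complex of the two partners at ωB97M-V/def2-TZVP//B3LYP-D3(BJ)/def2-SVP in the gas phase.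

The path runs in one stage.

Do the bonds change together or one after the other? Along the path S7-O2 changes before H2-O5, and along the path O2-H2 lags behind O2-O4. Along the path H2-O5 and O2-H2 change together.

Where does each bond reach the middle of its change? O2-O4 reaches half of its change at 34% of the stretch of the path in which the bonds change, and S7-O2 reaches half of its change at 44% of that stretch. H2-O5 reaches half of its change at 91% of that stretch, and O2-H2 reaches half of its change at 92% of that stretch.

Next, O2-O4 and S7-O2 once more, and H2 between O2 and O5. At 76% of the stretch of the path in which the bonds change the electronic energy at B3LYP-D3(BJ)/def2-SVP in the gas phase is 5.1 kcal/mol below the complex of the two partners, with S7-O2 at 1.72 Å (bond order 0.91), H2-O5 at 1.62 Å (0.21), O2-H2 at 1.07 Å (0.63), O2-O4 at 2.23 Å (0.08).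

The point at 76% of that stretch is not the path's end: its energy stands 40.5 kcal/mol above the minimum at the product end of the path. The calculation gives a -45.6 kcal/mol reaction energy in electronic energy between the minima at the two ends of the path at B3LYP-D3(BJ)/def2-SVP in the gas phase. The def2-SVP basis is too small for the bonds of oxidised sulfur. B3LYP-D3(BJ)/def2-SVP puts this step's reaction energy too high: on the same geometries ωB97M-V/def2-TZVP gives -55.8 kcal/mol.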